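Notes to self on a pair of oxime fragmentations. Reading the drawings: the methyl member is `C/[C:4](=[N:8]/[OH:6])[C:9](N)=O` and the amino member is `N[C:9](=O)/[C:4](N)=[N:8]\[OH:6]`. In both, C4 is double-bonded to N8, N8 carries the hydroxyl oxygen O6, and C4 is bonded to the amide carbon C9. The one group that varies sits directly on C4, an atom that gives up a bond. The whole step for the methyl member is `C/[C:4](=[N:8]/[OH:6])[C:9](N)=O>>C[C:4]#[N:8].N[C:9](=O)[OH:6]`, and for the amino member `N[C:9](=O)/[C:4](N)=[N:8]\[OH:6]>>N[C:9](=O)[OH:6].N[C:4]#[N:8]`. Between reactant and products C9-O6 forms, C9-C4 breaks and O6-N8 breaks. The four reacting atoms C9, C4, N8 and O6 make a four-membered ring at the saddle point. The amide part comes out as `NC(=O)O` in both cases, with `CC#N` or `N#CN` as the other product.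

Now the view from the structures alone. The forecaster reasoned that C4 becomes short of electrons at the saddle point, nitrilium-like. It reasoned that the lone pair of the amino group could donate into that centre, and that the same donation would persist in the product. The forecaster thought that the amino group also stabilises the reactant, but that donation should be worth more to a centre turning cationic. The methyl group was expected to give only weak help. The forecaster concluded that the amino member would have the lower barrier, and it expected a moderate gap because it pictured an early saddle point with the charge demand shared by other atoms.

Conventions before any energy: what follows is electronic energy at B3LYP-D3/TZVP in the gas phase wherever nothing else is named, with each barrier counted from the reactant as the data set optimised it on its own. The energies are the RGD1 data set's own, at B3LYP-D3/TZVP; the set assigned each saddle point to its reaction with a trained classifier and reports no path followed from any of them at a DFT level; bond orders and charges are ours, at B3LYP-D3(BJ)/def2-SVP on the data set's geometries.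

On which barrier lies where: the blind forecast that the amino member would have the lower barrier does not hold: the barrier in electronic energy at B3LYP-D3/TZVP in the gas phase (above the reactant as the data set optimised it on its own) for the methyl member, 53.4 kcal/mol, is lower than that for the amino member, 58.6 kcal/mol. On the size of the gap: the blind forecast of 4.0 kcal/mol for the gap by which the amino member would lie below the other, both barriers taken in electronic energy at B3LYP-D3/TZVP in the gas phase (above the reactant as the data set optimised it on its own), came out 9.2 kcal/mol too large. As the calculation has it, the barrier in electronic energy at B3LYP-D3/TZVP in the gas phase (above the reactant as the data set optimised it on its own) of the amino member lies 5.2 kcal/mol above that of the methyl member.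

Next the two saddle points, bond by bond. A note on the measure used: the bond orders are of Wiberg's kind, in the IAO basis, at B3LYP-D3(BJ)/def2-SVP on the data set's geometries. The varied group stands on C4. The bond to ask about at that atom is C9-C4. For the methyl member, at the transition state of the methyl member, C9-C4 is less advanced than C9-O6, and at the transition state of the methyl member, O6-N8 is further along than C9-C4. For the amino member, C9-O6 is further along than C9-C4 at the transition state of the amino member, and O6-N8 is further along than C9-C4 at the transition state of the amino member. On the two bonds to O6: O6-N8 and C9-O6 are about equally far along at the transition state of the methyl member, and C9-O6 and O6-N8 are about equally far along at the transition state of the amino member. On position, the transition state is central in both members. Side by side, the calculation finds that the two members are about the same in the C9-C4 distance, the O6-N8 distance, the share of its change in bond order that C9-O6 has made, the share of its change in bond order that C9-C4 has made and the share of its change in bond order that O6-N8 has made, all at the transition state.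

That leaves two things to set against each other. On the product side, the reaction energy in electronic energy at B3LYP-D3/TZVP in the gas phase (between the molecules of the two sides, each as the data set optimised it on its own) for the amino member, -17.8 kcal/mol, is higher than that for the methyl member, -28.9 kcal/mol. On the ring-closing contact, the calculation gives that C9-O6 at the transition state of the methyl member, 1.73 Å, is longer than that bond at the transition state of the amino member, 1.65 Å.

And the C9-O6 distance beside the barrier?

In this pair the lower barrier in electronic energy at B3LYP-D3/TZVP in the gas phase goes with the longer C9-O6 distance at the transition state.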